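The question is how high the barrier of the step `C/[N:1]=[N+:9](\C)[N-:6]C1CC1.C[CH:4]=[CH2:3]>>C[N:1]1[N:9](C)[N:6](C2CC2)[C@@H:4](C)[CH2:3]1` stands, how long the two forming bonds are at the transition state, and where on the path that transition state lies.

The forecaster thought at first sight that a nitrogen-rich dipole should be high in energy. As drawn, from left to right, this step is a 1,3-dipolar cycloaddition of an azimine to an alkene. Partner A is `C/[N:1]=[N+:9](\C)[N-:6]C1CC1`, which bears N1, N6 and N9, and partner B is `[CH2:3]=[CH:4]C`, which bears C3 and C4. In partner A the chain of three nitrogens runs from N1, which carries a methyl group and a double bond to N9, through the formally cationic N9, which carries a second methyl group, to the formally anionic N6, which carries the cyclopropyl group. In partner B the double bond joins C4, which bears the methyl group, to the methylene end C3. The new bonds N1-C3 and N6-C4 close a five-membered ring in the product `C[C@H:4]1[CH2:3][N:1](C)[N:9](C)[N:6]1C1CC1`, in which N1, N9 and N6 stand in a row. In the same step N1-N9 drops to a single bond, and C3-C4 drops to a single bond.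

The forecaster reasoned that C3 would be the electron-richer end of the alkene and that N1 would be the more electrophilic end of the dipole. It reasoned that N6 would be nucleophilic and that its cyclopropyl group would stand in the way. Both effects should push the same way, with N1-C3 clearly further along than N6-C4 at the transition state. The forecaster expected N6-C4 to be noticeably longer than N1-C3 there. The forecaster judged that the step would release a great deal of energy because two pi bonds would become two sigma bonds and the charge separation of the dipole would be quenched. That release should place the transition state early on the path, with long forming bonds and partners that still look like the reactants. The forecaster reasoned that a simple alkyl-substituted alkene would bring little electronic bias to the barrier.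

Now to the calculation. The optimised saddle point has a single imaginary frequency of 426i cm-1, and along the path the bonds change in one stage. Take the bond to the methylene end: the structure shows an N1-C3 distance of 2.09 Å at the transition state. The forecast of 2.15 Å for N1-C3 is 0.06 Å longer than the calculated value and counts as a hit. For the bond to the methyl-bearing carbon, the same structure has an N6-C4 distance of 2.15 Å; the forecast of 2.35 Å for N6-C4 is 0.20 Å longer than the calculated value. The finished ring has an N1-C3 distance of 1.45 Å at the product end of the path and an N6-C4 distance of 1.50 Å.

The bond orders are of Wiberg's kind, in the IAO basis and the charges are IAO charges, at B3LYP-D3(BJ)/def2-SVP. At the saddle point the new bonds stand at a bond order of 0.43 for N1-C3 at the transition state and a bond order of 0.39 for N6-C4. Within the frame of the two partners the calculation has a bond order of 1.26 for N1-N9, a bond order of 1.48 for C3-C4 and a bond order of 1.25 for N9-N6. N1-C3 has made 42% of its change in bond order, and N6-C4 has made 40% of its change in bond order. On average the two forming bonds stand at 41% of their change in bond order. N1-C3 and N6-C4 are about equally far along at the transition state, and along the path N1-C3 and N6-C4 change together. The motion across the barrier tells the same way: N1-C3 makes up 47% of the stretching of the two forming bonds in the imaginary mode, and N6-C4 makes up 53% of the stretching of the two forming bonds in the imaginary mode. On where the saddle point lies along the path, the blind forecast that the transition state would be early does not hold: this is a central transition state.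

The electronic side comes next. For the frontier orbitals of the separate partners, the gap from the HOMO of partner A to the LUMO of partner B at B3LYP-D3(BJ)/def2-SVP, 5.9 eV, is smaller than the gap from the HOMO of partner B to the LUMO of partner A at B3LYP-D3(BJ)/def2-SVP, 6.4 eV. The saddle point itself carries a net charge of 0.01 e on partner A at the transition state and a net charge of -0.01 e on partner B at the transition state.

That leaves the energies. For these, unless something else is named, barriers are counted from the separated molecules and given in electronic energy, in the gas phase, at ωB97M-V/def2-TZVP//B3LYP-D3(BJ)/def2-SVP. This step's numbers are for its endo transition state. Across the whole step the calculation has a reaction energy of -38.5 kcal/mol in electronic energy between the separate, relaxed molecules of the two sides at ωB97M-V/def2-TZVP//B3LYP-D3(BJ)/def2-SVP in the gas phase. The climb to the saddle point comes out as a barrier that comes to 17.8 kcal/mol in electronic energy above the separated molecules at ωB97M-V/def2-TZVP//B3LYP-D3(BJ)/def2-SVP in the gas phase. The blind forecast of 14.0 kcal/mol for the barrier in electronic energy above the separated molecules at ωB97M-V/def2-TZVP//B3LYP-D3(BJ)/def2-SVP in the gas phase lies 3.8 kcal/mol under the calculated value.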